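Here is today's step on the board: `CN1[CH2:1][C:2](c2cccc(Cl)c2)=[C:8](C)[CH2:4]1>>Cn1[cH:1][c:2](-c2cccc(Cl)c2)[c:8](C)[cH:4]1.[H][H]`. The forecaster thought of H1 and H4 moving toward one another while both were still attached to the ring. The step drawn here, read from left to right, is a loss of dihydrogen from a five-membered ring (a 1,4-elimination across the ring).

Read the structures with me before we go on. The ring has five atoms: the nitrogen, which carries a methyl group, then C1, C2, C8 and C4. C1 and C4 are the two methylene carbons joined to the nitrogen. C2 carries the meta-chlorophenyl group, C8 carries a methyl group, and C2 and C8 share the double bond. What has to change? H1-C1 breaks, C4-H4 breaks, and H1-H4 forms.

How high should the climb be? The forecaster reasoned that the two hydrogens must come within bonding distance while still attached. It thought that this cost belonged to the step itself. The forecaster expected the substituents to do little. The lone pair of the nitrogen should help somewhat. The aryl group on C2 should give the transition state a slight stabilization. The meta chlorine should be too remote to matter much. The forecaster concluded that the barrier would stand a little below that of the simpler all-carbon analogue.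

And the geometry? The forecaster pictured a roughly symmetric transition state. H1-C1 should be clearly stretched, and H1-H4 should already be well on the way to its product value. The forecaster judged that the H1-H4 bond would be substantially formed and the ring carbons largely flattened. It reasoned that the two bonds to carbon would still be only moderately elongated. The forecaster concluded that the transition state would be central.

Now let us walk along the path. Begin with the bond at C1, where the path opens with H1-C1 measuring 1.12 Å at the reactant end of the path and the transition state has H1-C1 measuring 1.50 Å at the transition state. The forecast of 1.50 Å for H1-C1 is exactly the calculated value and counts as a hit.

What about the new bond between the two hydrogens? The optimised structure has H1-H4 measuring 1.11 Å. The forecast of 1.02 Å for H1-H4 is 0.09 Å shorter than the calculated value and counts as a hit. The path ends with H1-H4 measuring 0.76 Å at the product end of the path.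

Turn to the other ring carbon, where you meet C4-H4 measuring 1.12 Å at the reactant end of the path and then C4-H4 measuring 1.52 Å at the transition state. H1-C1 at the transition state, 1.50 Å, and C4-H4, 1.52 Å, are about the same.

Lengths give you one view of the saddle point, and bonding gives you another. The bond orders are of Wiberg's kind, in the IAO basis and the charges are IAO charges. Inside the ring the calculation has a C1-C2 bond order of 1.17 at the transition state, a C8-C4 bond order of 1.20 and a C2-C8 bond order of 1.55. What of the bonds to the departing hydrogens? The bond order of H1-C1 at the transition state, 0.48, and that of C4-H4, 0.47, are about the same.

How far has each bond come? H1-C1 stands at 47% of its change in bond order at the transition state, and C4-H4 stands at 49% of its change in bond order. C4-H4 and H1-C1 are about equally far along at the transition state. H1-H4 stands at 40% of its change in bond order at the transition state. On average the three forming and breaking bonds stand at 45% of their change in bond order. The saddle point carries a synchronicity of 0.94 at the transition state. The blind forecast that the transition state would be central holds: this is a central transition state.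

Where does the charge stand? Compare a charge of 0.09 e on H1 at the reactant end of the path with a charge of -0.02 e on H1 at the transition state. At its carbon, set a charge of -0.13 e on C1 at the reactant end of the path beside a charge of -0.09 e on C1 at the transition state.

Now the energies. Barriers are counted from the minimum at the reactant end of the path; unless something else is named they are given in electronic energy, in the gas phase, at B3LYP-D3(BJ)/def2-SVP. Between the ends of the path the step carries a 4.3 kcal/mol reaction energy in electronic energy between the minima at the two ends of the path at B3LYP-D3(BJ)/def2-SVP in the gas phase. To reach the saddle point, the calculation has a 45.6 kcal/mol barrier in electronic energy above the minimum at the reactant end of the path at B3LYP-D3(BJ)/def2-SVP in the gas phase. The blind forecast of 42.0 kcal/mol for the barrier in electronic energy above the minimum at the reactant end of the path at B3LYP-D3(BJ)/def2-SVP in the gas phase lies 3.6 kcal/mol under the calculated value.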